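`O=c1o[cH:4][cH:3][cH:7][cH:2]1.N#CC[CH:8]=[CH2:1]>>N#CC[C@H:8]1[C@@H:2]2C(=O)O[C@@H:4]([CH:3]=[CH:7]2)[CH2:1]1`

`O=c1o[cH:4][cH:3][cH:7][cH:2]1.Cc1ccc([CH:8]=[CH2:1])cc1>>Cc1ccc([C@H:8]2[C@@H:2]3C(=O)O[C@@H:4]([CH:3]=[CH:7]3)[CH2:1]2)cc1`

Read from left to right, both reactions drawn here are of one class: each is a Diels-Alder reaction of a 2-pyrone with an alkene.

The cyanomethyl member and the 4-methylphenyl member start from the same diene, a pyrone, which is a ring lactone. Its ring holds one oxygen, one carbonyl carbon and four further carbons that run C2, C7, C3, C4. C2 is bonded to the carbonyl carbon, and C4 is bonded to the ring oxygen. Each alkene partner has a terminal methylene carbon, C1, doubly bonded to C8. The bond changes as drawn are the same in both reactions. No bond breaks. Two bonds form, C2-C8 and C4-C1. C2-C7 drops to a single bond, C3-C4 drops to a single bond and C8-C1 drops to a single bond, while C7-C3 rises to a double bond.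

The one group that differs stands on C8, an atom that gains a bond. In the cyanomethyl member this group is a methylene carbon bearing a cyano group. In the 4-methylphenyl member it is a benzene ring attached directly to C8, with a methyl group on the ring position opposite that attachment.

Each product is a bicyclic lactone with C2 and C4 as bridgeheads. Three two-atom bridges join them: C7 and C3, now linked by the double bond; C8 and C1; and the carbonyl carbon with the ring oxygen. The varied group stays on C8, next to the bridgehead C2.

A gap is called only where it is larger than 1.0 kcal/mol; the two barriers have the same kind of zero: the separated molecules; no structure is optimised anew for the other kind of energy: geometries and harmonic frequencies are those of B3LYP-D3(BJ)/def2-SVP; the level and the medium stay the same throughout: B3LYP-D3(BJ)/def2-SVP, in the gas phase; for the free energies every molecule counts as an ideal gas at 1 atm and 298.15 K; from two separated molecules a barrier in free energy also counts the free motion that is lost when the two move as one at the saddle point, which the electronic energy leaves out.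

The cyanomethyl member comes to a barrier of 15.8 kcal/mol in electronic energy, the 4-methylphenyl member to one of 13.3 kcal/mol: the 4-methylphenyl member has the lower barrier, by 2.5 kcal/mol.

For the cyanomethyl member the barrier in free energy is 30.9 kcal/mol, for the 4-methylphenyl member it is 28.2 kcal/mol, a gap of 2.7 kcal/mol with the 4-methylphenyl member as the lower.

The barriers move by +15.1 kcal/mol for the cyanomethyl member and by +14.9 kcal/mol for the 4-methylphenyl member between electronic energy and free energy; taken as the 4-methylphenyl member's barrier less the cyanomethyl member's, the gap is -2.5 kcal/mol in electronic energy and -2.7 kcal/mol in free energy, a move of 0.2 kcal/mol.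

Over 183 counted pairs, made of 132 reactions of this class, a single barrier moves by a median of 15.0 kcal/mol, the gap of a pair by a median of 0.4 kcal/mol, signs left aside; eight of ten gaps stay within 0.7 kcal/mol; among the 132 pairs with a called gap in electronic energy the order is the same in free energy for 119, the other way round for 1 and too close to call for 12; the count takes in this pair too.

With a further pair of the class in view, the gap in electronic energy stands for the gap in free energy, give or take 0.7 kcal/mol in eight cases of ten; the barriers themselves move at least twice as far: 15.0 kcal/mol in the median against 0.4 kcal/mol; these numbers leave aside how near the harmonic treatment comes to the truth.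

Here the gap moves by 0.2 kcal/mol, which is within the allowance of 0.7 kcal/mol; the 4-methylphenyl member has the lower barrier in electronic energy and in free energy alike: the order holds.

How often such an estimate holds was counted on some computed cases of the class; for further cases it may hold less often.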